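`C=C(CC)C(=O)c1ccc(O[CH2:4][C:5](=O)[N:1]2[CH2:2][CH2:6][N:7](S(=O)(=O)C3CCCCC3)[CH2:8][CH2:3]2)c(Cl)c1Cl`

The moving part is the ring path C3-C8-N7-C6-C2-N1. I start with the drawing.

`C=C(CC)C(=O)c1ccc(O[CH2:4][C:5](=O)[N:1]2[CH2:2][CH2:6][N:7](S(=O)(=O)C3CCCCC3)[CH2:8][CH2:3]2)c(Cl)c1Cl`

I read a six-membered ring with N1 and N7 opposite each other. N1 carries the carbonyl carbon C5. C5 is bonded to the methylene C4, and C4 leads to an aryl ether oxygen. N7 carries a sulfonyl group, and a cyclohexyl ring sits on the sulfur. The step is a piperazine ring passing out of its chair. The chlorinated aryl ketone sits at the far end of the chain. Both geometries and energies come from a neural network potential named OrbMol v2.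

The forecaster began with the nitrogens: N1 belonged to an amide and sat almost flat, while N7 carried the sulfonyl group and was somewhat more pyramidal, yet still flatter than an amine nitrogen. Flattened centres, the forecaster reasoned, had softer torsions about their ring bonds, so the chair ought to twist a little more easily than a cyclohexane ring. The methylene carbons still had to pass through eclipsed arrangements about C2-C6 and C3-C8, and those bonds were taken to carry most of the barrier, which was placed a little below the carbocyclic value. Twisting at N1 was thought to misalign its lone pair with the carbonyl at C5 and add a small penalty. The sulfonyl group could stay pseudo-equatorial, and the long aryloxy chain was treated as a remote spectator. The twist-boat was placed somewhat above the chair, a little closer than in cyclohexane, since the flat nitrogens relieved some flagpole and torsional strain.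

Now I open the calculation. From the chair the ring goes over to a twist-boat. The potential mimics ωB97M-V with def2-TZVPD. I turn to the energies. Barriers count from the starting form, as gas-phase electronic energy. I find a 6.0 kcal/mol barrier. The barrier comes from one initial conformer. The guess of 9.5 kcal/mol for the barrier proved 3.5 kcal/mol too high. Counted from the start, the final form is 1.6 kcal/mol higher. I also note a barrier of 4.4 kcal/mol for the way back. For end minus start the guess stood at 4.8 kcal/mol, 3.2 kcal/mol too high. I look at the ring nitrogens next. The sum of the three bond angles at N1 goes from about 355° in the chair to 352° at the top and to about 355° in the twist-boat. In the chair the sum of the three bond angles at N7 is about 355°, at the top 360°, in the twist-boat about 360°. The tilt about C5-N1, counted from flat, measures about 0° at the top. The step stops before the other chair, which was not calculated.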